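Start with the groups on or next to the reacting atoms, straight off the drawing: `CC(=O)[N-:6][N+:2](C)=[CH2:7].C[C:8]#[C:9]C=O>>CC(=O)[N:6]1[N:2](C)[CH2:7][C:8](C)=[C:9]1C=O`. As drawn, from left to right, this step is a 1,3-dipolar cycloaddition of an azomethine imine to an alkyne.

The azomethine imine `CC(=O)[N-:6][N+:2](C)=[CH2:7]` has three reacting atoms in a chain: C7, N2 and N6. C7 is a bare methylene end, with two hydrogens and a double bond to N2. N2 is the middle atom, and it carries a methyl group and the formal positive charge. N6 carries the formal negative charge and an acetyl group. The carbonyl carbon of that acetyl group is bonded directly to N6, and N6 has no hydrogen.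

The alkyne `C[C:8]#[C:9]C=O` has two reacting atoms, C8 and C9, joined by the triple bond. C8 carries a methyl group. C9 carries an aldehyde group, with the carbonyl carbon bonded directly to C9. Neither alkyne carbon has a hydrogen of its own.

The labels show how the ends pair up: the methylene end C7 goes with the methyl-bearing C8, and the acetyl-bearing N6 goes with the aldehyde-bearing C9. C7-C8 forms and N6-C9 forms, which makes two new bonds, and nothing on the drawing breaks. C7-N2 drops to a single bond. C8-C9 drops from a triple to a double bond. The bond between the two nitrogens stays in place, and the acetyl, methyl and aldehyde groups stay on their atoms.

The product `CC(=O)N1C(C=O)=C(C)CN1C` holds a new five-membered ring of two nitrogens and three carbons. Its one ring double bond joins the methyl-bearing carbon to the aldehyde-bearing carbon, and neither nitrogen carries a formal charge.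

Both barriers count from the separated molecules, at B3LYP-D3(BJ)/def2-SVP in the gas phase, with geometries and harmonic frequencies of that level; in this class two molecules meet at the saddle point. The energy that vibrations keep at absolute zero, the zero-point energy, differs between starting point and saddle point: that difference is added. A correction of +1.6 kcal/mol leads from 4.7 kcal/mol in electronic energy to 6.3 kcal/mol with zero-point energy. In the 54 reactions counted for this class the median correction is +1.0 kcal/mol, four in five from +0.7 kcal/mol to +1.2 kcal/mol. For a further reaction of the class: its electronic barrier plus 1.0 kcal/mol, margin 0.3 kcal/mol: enough in at least four of five counted reactions. This reaction's own sum, 5.7 kcal/mol, misses the computed 6.3 kcal/mol by 0.6 kcal/mol: outside the margin. On the same geometries the more reliable ωB97M-V/def2-TZVP gives this step an electronic barrier of 11.8 kcal/mol.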